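What happens, bond by bond, when isopropoxide `CC(C)[O-]` meets the three-membered ring `CS(=O)(=O)N1CC1`, and how does the path run from one end to the other?

At the reactant end of the path stand the two partners of the reaction `CC(C)[O-:7].C[S:5](=O)(=O)[N:1]1C[CH2:4]1>>CC(C)[O:7][CH2:4]C[N-:1][S:5](C)(=O)=O`. In the first partner, the oxygen O7 is the anionic atom, and it is bonded to the central carbon of an isopropyl group. In the second partner, the ring consists of N1, C4 and one further methylene carbon, and N1 also carries a methylsulfonyl group through S5. The product end looks different: `CC(C)[O:7][CH2:4]C[N-:1][S:5](C)(=O)=O` has no ring. Its isopropyl group is joined through O7 to C4, a two-carbon chain runs on to N1, and N1 is now the anionic atom, still attached to S5.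

Comparing the two ends gives the bonds that change, which both involve C4. O7-C4 forms and C4-N1 breaks. The second bond from N1 into the ring is drawn at both ends and stays in place.

This leaves three open questions. Where on the path does the transition state lie? How high is it? Do O7-C4 and C4-N1 change together or one after the other?

Two conventions apply from here on. Barriers are counted from the complex of the two partners; the geometries were optimised in that medium too; unless something else is named they are given in electronic energy, in a conductor-like polarizable continuum model of methanol, at B3LYP-D3(BJ)/ma-def2-SVP (with p functions on hydrogen). The bond orders are of Wiberg's kind, in the IAO basis.

The place to watch is the carbon C4, with O7 on one side and N1 on the other. In the calculation, 3% into the stretch of the path in which the bonds change, the electronic energy at B3LYP-D3(BJ)/ma-def2-SVP (with p functions on hydrogen) in a conductor-like polarizable continuum model of methanol stands at 5.0 kcal/mol above the complex of the two partners; O7-C4 is 2.55 Å long (bond order 0.04), C4-N1 is 1.50 Å long (0.88).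

The next thing to locate is the top of the climb. On the computed path, the transition state comes at 36% of the stretch of the path in which the bonds change. Judged by how far the bond changes have come, the transition state is early. The calculation sets the height of this saddle point at a 10.3 kcal/mol barrier in electronic energy above the complex of the two partners at B3LYP-D3(BJ)/ma-def2-SVP (with p functions on hydrogen) in a conductor-like polarizable continuum model of methanol. Beside it stands a 9.9 kcal/mol barrier in electronic energy above the complex of the two partners at ωB97M-V/def2-TZVP//B3LYP-D3(BJ)/ma-def2-SVP (with p functions on hydrogen) in a conductor-like polarizable continuum model of methanol.

Beyond the saddle point the path begins its descent toward the product end, and the same carbon remains the place to look, with its two neighbours O7 and N1. Then, on the computed path, 49% into the stretch of the path in which the bonds change, the electronic energy at B3LYP-D3(BJ)/ma-def2-SVP (with p functions on hydrogen) in a conductor-like polarizable continuum model of methanol stands at 7.9 kcal/mol above the complex of the two partners; O7-C4 is 2.10 Å long (bond order 0.38), C4-N1 is 1.89 Å long (0.44).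

The last question concerns the timing of the two bond changes, and for this each bond is followed over the whole stretch. In the calculation, O7-C4 reaches half of its change at 56% of the stretch of the path in which the bonds change, and C4-N1 reaches half of its change at 45% of that stretch. Along the path the bonds change in one stage.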